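On the board we have `O=[C:1]1[CH:8]=[C:9](Cl)[C@H:6]1c1ccco1>>O=[C:1]=[CH:8]/[C:9](Cl)=[CH:6]\c1ccco1`. On the left, C1 carries the carbonyl oxygen, C8 a hydrogen, C9 the chlorine, and C6 a hydrogen and the furyl group. C6 and C9 are neighbours, so the furyl group and the chlorine stand on adjacent carbons. The drawn ring has four atoms. On the right the ring is gone, and the furyl group and the chlorine stay on their carbons.

As drawn, from left to right, this step is an electrocyclic ring opening of a cyclobutenone to a vinylketene.

Reading across the arrow, the C1-C6 bond breaks, C1-C8 rises to a double bond, C9-C6 rises to a double bond, and C8-C9 drops to a single bond.

What would we look for before any calculation? The forecaster reasoned that opening the small ring would release energy, and that turning a ketone carbonyl into a ketene would cost energy. The forecaster thought that the furyl group would conjugate with the new double bond, and that this conjugation would develop in the transition state. The forecaster argued that the barrier should therefore lie below that of the unsubstituted ring. The forecaster concluded that the gain and the cost would roughly offset one another, and that the open form should end slightly downhill.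

We fix our terms first: unless something else is named, an energy here is an electronic energy at ωB97M-V/def2-TZVP on geometries from B3LYP-D3(BJ)/def2-SVP in the gas phase, and a barrier is counted from the minimum at the reactant end of the path. For the height of the climb, the calculation gives a barrier in electronic energy above the minimum at the reactant end of the path at ωB97M-V/def2-TZVP//B3LYP-D3(BJ)/def2-SVP in the gas phase that comes to 27.0 kcal/mol. The blind forecast of 27.0 kcal/mol for the barrier in electronic energy above the minimum at the reactant end of the path at ωB97M-V/def2-TZVP//B3LYP-D3(BJ)/def2-SVP in the gas phase was exactly right, which counts as a hit.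

Now we walk along the kinds of energy, starting from that bare electronic value. Zero-point energy brings us to a barrier in electronic energy with zero-point energy above the minimum at the reactant end of the path at ωB97M-V/def2-TZVP//B3LYP-D3(BJ)/def2-SVP in the gas phase that comes to 25.3 kcal/mol. Next on the board comes a barrier in enthalpy above the minimum at the reactant end of the path at ωB97M-V/def2-TZVP//B3LYP-D3(BJ)/def2-SVP in the gas phase that comes to 25.3 kcal/mol. For free energy we write down a barrier in free energy (harmonic, 1 atm) above the minimum at the reactant end of the path at ωB97M-V/def2-TZVP//B3LYP-D3(BJ)/def2-SVP in the gas phase that comes to 25.3 kcal/mol.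

The treatment of low modes after Grimme gives each vibration an entropy between that of a harmonic oscillator and that of a free rotor, closer to the rotor the softer the vibration, and it keeps zero-point energy and enthalpy harmonic. With that treatment we have a barrier in free energy (low modes after Grimme, 1 atm) above the minimum at the reactant end of the path at ωB97M-V/def2-TZVP//B3LYP-D3(BJ)/def2-SVP in the gas phase that comes to 25.3 kcal/mol. Changing the standard state, we arrive at a barrier in free energy (low modes after Grimme, 1 M) above the minimum at the reactant end of the path at ωB97M-V/def2-TZVP//B3LYP-D3(BJ)/def2-SVP in the gas phase that comes to 25.3 kcal/mol.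

Now we leave the structures alone and change the method. Keeping the structures of the saddle point and of the minima on both sides as B3LYP-D3(BJ)/def2-SVP gave them, the barrier in electronic energy above the minimum at the reactant end of the path in the gas phase is 22.4 kcal/mol at B3LYP-D3(BJ)/def2-SVP, 22.4 kcal/mol at B3LYP-D3(BJ)/6-31G(d), 20.9 kcal/mol at B3LYP-D3(BJ)/def2-TZVP, 27.7 kcal/mol at ωB97X-D/6-311+G(d,p) and 27.0 kcal/mol at ωB97M-V/def2-TZVP. We take the shifts line by line. On the first line, in electronic energy in the gas phase, the change from B3LYP-D3(BJ)/def2-SVP to B3LYP-D3(BJ)/6-31G(d)//B3LYP-D3(BJ)/def2-SVP moves the barrier, counted from the minimum at the reactant end of the path, by 0.0 kcal/mol, which counts as about the same. On the second, in electronic energy in the gas phase, the change from B3LYP-D3(BJ)/def2-SVP to B3LYP-D3(BJ)/def2-TZVP//B3LYP-D3(BJ)/def2-SVP lowers the barrier, counted from the minimum at the reactant end of the path, by 1.5 kcal/mol. On the third, in electronic energy in the gas phase, the change from B3LYP-D3(BJ)/def2-SVP to ωB97X-D/6-311+G(d,p)//B3LYP-D3(BJ)/def2-SVP raises the barrier, counted from the minimum at the reactant end of the path, by 5.3 kcal/mol.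

Last comes the surrounding medium. Going from the gas phase to a conductor-like polarizable continuum model of acetonitrile at B3LYP-D3(BJ)/def2-SVP, in electronic energy, raises the barrier, counted from the minimum at the reactant end of the path, by 1.7 kcal/mol, and going from the gas phase to the SMD (solvation model based on density) continuum model of acetonitrile at B3LYP-D3(BJ)/def2-SVP, in electronic energy, raises the barrier, counted from the minimum at the reactant end of the path, by 1.9 kcal/mol. For the other solvent on the board, going from the gas phase to a conductor-like polarizable continuum model of toluene at B3LYP-D3(BJ)/def2-SVP, in electronic energy, moves the barrier, counted from the minimum at the reactant end of the path, by 0.9 kcal/mol, which counts as about the same, and going from the gas phase to the SMD (solvation model based on density) continuum model of toluene at B3LYP-D3(BJ)/def2-SVP, in electronic energy, raises the barrier, counted from the minimum at the reactant end of the path, by 1.3 kcal/mol.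

So where does the step lead? The opening ends with a reaction energy in electronic energy between the minima at the two ends of the path at B3LYP-D3(BJ)/def2-SVP in the gas phase that comes to -7.9 kcal/mol. It also has a reaction energy in electronic energy between the minima at the two ends of the path at ωB97M-V/def2-TZVP//B3LYP-D3(BJ)/def2-SVP in the gas phase that comes to -2.7 kcal/mol. As for the far end of the path, the blind forecast of -1.0 kcal/mol for the reaction energy in electronic energy between the minima at the two ends of the path at ωB97M-V/def2-TZVP//B3LYP-D3(BJ)/def2-SVP in the gas phase was 1.7 kcal/mol too high, which counts as a hit.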